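How high is the barrier for `C[C:2](=O)[CH2:1]/[C:9](O)=[C:8](\C)N>>C[C:2](=O)[C@@:8](C)(N)[C:9](O)=[CH2:1]`, and what does its transition state look like?

The forecaster thought of one migration of the acetyl group from C1 to C8. The forecaster pictured C2 bound to both partners at once, with C9 closing a ring of four atoms.

Let us read the drawing carefully before we go on with that idea. In the reactant, C2 is the carbonyl carbon of the acetyl group, and it is bonded to the methylene carbon C1. C1 is bonded to C9, which bears a hydroxyl group and a double bond to C8. C8 bears a methyl group and an amino group. In the product, C8 bears the acetyl group as well, and C9 has its hydroxyl group and a double bond to C1. C1-C2 breaks and C2-C8 forms. C1-C9 rises to a double bond and C9-C8 drops to a single bond. Keep these labels in view from here on.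

Now back to the forecast, beginning with the height of the barrier. The forecaster argued that the amino group would make C8 strongly nucleophilic (a mistake, since an amino group on a double bond makes the far carbon, here C9, nucleophilic) and that the carbonyl group would make C2 electrophilic. It reasoned that the carbonyl oxygen could soak up negative charge as C1 pulled away. The forecaster reasoned that the hydroxyl group on C9 should support the growing double bond toward C1. Against all this, the forecaster judged that the tight ring of four atoms would give poor orbital overlap. The forecaster concluded that an acyl migration of this kind should be costly in itself, and that the push and pull of the two groups should moderate the cost.

The forecast then turned to the geometry. The forecaster expected C2 to sit roughly midway between its two partners, with both partial bonds long. The forecaster reasoned that the bridged geometry would be nearly symmetric, and it concluded that the transition state would be central.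

Now leave the forecast behind and follow the calculation, one question at a time. The geometry comes next, then the bonding, and the energy comes at the close.

The reacting atoms form a ring of four atoms at the transition state. This structure has a single imaginary frequency of 734i cm-1. The motion in that mode is shared: of the stretching of the two forming and breaking bonds in the imaginary mode, C1-C2 makes up 53%.

Look at C2 from each side in turn. The leaving side runs from C1-C2 at 1.53 Å at the reactant end of the path to C1-C2 at 2.01 Å at the transition state. The forecast of 2.15 Å for C1-C2 was 0.14 Å too long, which counts as a hit. On the side of the incoming bond, the path holds C2-C8 at 1.56 Å at the product end of the path and C2-C8 at 2.02 Å at the transition state. The forecast of 2.05 Å for C2-C8 was 0.03 Å too long, which counts as a hit.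

Now to the bonding, where by bond order is meant the Wiberg bond order in the IAO basis, by charge the IAO charge, at B3LYP-D3(BJ)/def2-SVP. The two partial bonds show C2-C8 with a bond order of 0.45 at the transition state and C1-C2 with a bond order of 0.46. The two bonds at C9 show C1-C9 with a bond order of 1.25 and C9-C8 with a bond order of 1.14. In terms of progress, C2-C8 has covered 48% of the way to its product bond order, and C1-C2 has covered 53% of the way to its product bond order. Averaging the pair, the two forming and breaking bonds have made 50% of their change in bond order on average. The blind forecast that the transition state would be central holds: the saddle point is central. At the transition state, C1-C2 and C2-C8 are about equally far along, with a synchronicity of 0.95 at the transition state. The path runs in one stage.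

That leaves the energy. Barriers are counted from the minimum at the reactant end of the path; unless something else is named they are given in electronic energy, in the gas phase, at ωB97M-V/def2-TZVP//B3LYP-D3(BJ)/def2-SVP. The step as a whole carries a reaction energy in electronic energy between the minima at the two ends of the path at ωB97M-V/def2-TZVP//B3LYP-D3(BJ)/def2-SVP in the gas phase that comes to 3.8 kcal/mol. For the climb itself, on the geometries optimised at B3LYP-D3(BJ)/def2-SVP, the saddle point's and those of the minima on both sides, the barrier in electronic energy above the minimum at the reactant end of the path in the gas phase comes to 52.4 kcal/mol at B3LYP-D3(BJ)/def2-SVP, 56.0 kcal/mol at M06-2X/def2-TZVP and 56.5 kcal/mol at ωB97M-V/def2-TZVP. The blind forecast of 40.0 kcal/mol for the barrier in electronic energy above the minimum at the reactant end of the path at ωB97M-V/def2-TZVP//B3LYP-D3(BJ)/def2-SVP in the gas phase was 16.5 kcal/mol too low.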